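`C[C@@H:1]([C:8](c1ncco1)=[O:9])[Si:6](C)(C)C`

On C1 of the reactant `C[C@@H:1]([C:8](c1ncco1)=[O:9])[Si:6](C)(C)C` sit a methyl group, a hydrogen and a trimethylsilyl group, bound through Si6. Next to C1 stands C8, a carbonyl carbon that carries O9 and an oxazole ring, attached at the ring carbon between the ring nitrogen and the ring oxygen. The product is `C/[CH:1]=[C:8](/c1ncco1)[O:9][Si:6](C)(C)C`. As drawn, from left to right, this step is a 1,3-shift of a silyl group from carbon to oxygen.

What is each molecule? The reactant is a ketone with a silyl group on the carbon next to the carbonyl, and C1 is drawn as a stereocentre with four different groups. The product is a silyl enol ether: C1 and C8 are the two carbons of an alkene, drawn with a defined geometry, and O9 is the ether oxygen between C8 and Si6.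

Which bonds are new and which are gone? Si6-O9 forms and Si6-C1 breaks: Si6 passes from C1 to O9. C1-C8 rises to a double bond. C8-O9 drops to a single bond.

What are the neighbours of the reacting atoms on the product side? C1 has three: the methyl carbon, a hydrogen and C8. C8 has three: C1, O9 and the ring carbon. Si6 has four: O9 and three methyl carbons.

All energies are electronic energies in the gas phase; reaction energies are differences between the reactant and the product, each at its lowest located minimum; one set of geometries, optimised at B3LYP-D3(BJ)/def2-SVP, serves both levels. The reaction energy of this step is -13.4 kcal/mol at B3LYP-D3(BJ)/def2-SVP, -14.9 kcal/mol at B3LYP-D3(BJ)/def2-TZVP; that is a shift of -1.5 kcal/mol. For this class (203 counted steps), shifts run from -3.3 kcal/mol to -1.8 kcal/mol in eight cases of ten, with a median of -2.5 kcal/mol; this step is among those counted and lies over that span. For a further step in this class, the estimate of the reaction energy at B3LYP-D3(BJ)/def2-TZVP is the value at B3LYP-D3(BJ)/def2-SVP less 2.5 kcal/mol; 0.8 kcal/mol is the margin, as far as that span reaches from the median; such a margin covers the move from one level to the other and says nothing of the error left at the second. On this step: -13.4 kcal/mol less 2.5 kcal/mol gives -15.9 kcal/mol, against -14.9 kcal/mol at B3LYP-D3(BJ)/def2-TZVP; the difference, 1.0 kcal/mol, is outside the margin.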